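How much does the barrier of this hydrogen shift differ from one level of theory to the next?

Let us start from the drawing, `C[C:10]#[N+:6][N-:2][C:4](c1ccncc1)=[C:7](C)[CH3:3]>>C/[CH:10]=[N:6]/[N:2]=[C:4](/c1ccncc1)[C:7](C)=[CH2:3]`, and read off what stands around the reacting atoms. C10 is the nitrile carbon and carries a methyl group. It is bonded to N6, which bears the formal plus charge, and N6 is bonded to N2, which bears the formal minus charge. N2 is attached to C4, which carries a pyridine ring and is double-bonded to C7. C7 carries two methyl groups, and one of them is C3, the carbon that holds H3.

Now follow the hydrogen. The H3-C3 bond breaks and the H3-C10 bond forms. C3-C7 rises to a double bond, C7-C4 drops to a single bond, C4-N2 rises to a double bond, and N6-C10 drops from a triple to a double bond.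

The step drawn here, read from left to right, is a [1,6] shift of hydrogen from a methyl group, cis to the dipole on the far carbon of the vinyl group, to the nitrile carbon of an N-vinyl nitrile imine, giving an azine. This shift is one of two rival steps of this nitrile imine, and this calculation does not show it to beat the other, ring closure to a 4H-pyrazole.

The saddle point and the minima on both sides were optimised at B3LYP-D3(BJ)/def2-SVP, and every other level here is a single point on those geometries. How high is the barrier at the geometry's own level, and what do the two other levels give for those structures?

For the energies, unless something else is named, an energy here is an electronic energy at B3LYP-D3(BJ)/def2-SVP in the gas phase and a barrier is counted from the reactant at its lowest located minimum. The calculation gives this hydrogen shift a barrier of 22.5 kcal/mol in electronic energy above the reactant at its lowest located minimum at B3LYP-D3(BJ)/def2-SVP in the gas phase. A single point with a second functional on the same basis set gives a barrier of 23.6 kcal/mol in electronic energy above the reactant at its lowest located minimum at ωB97X-D/def2-SVP//B3LYP-D3(BJ)/def2-SVP in the gas phase. The remaining level, with its own functional and basis set, gives a barrier of 24.9 kcal/mol in electronic energy above the reactant at its lowest located minimum at ωB97M-V/def2-TZVP//B3LYP-D3(BJ)/def2-SVP in the gas phase.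

What about the far end of the step, the azine? Its starting figure is a -20.6 kcal/mol reaction energy in electronic energy between the reactant and the product, each at its lowest located minimum at B3LYP-D3(BJ)/def2-SVP in the gas phase. Next comes a -23.4 kcal/mol reaction energy in electronic energy between the reactant and the product, each at its lowest located minimum at ωB97X-D/def2-SVP//B3LYP-D3(BJ)/def2-SVP in the gas phase. The third figure is a -26.8 kcal/mol reaction energy in electronic energy between the reactant and the product, each at its lowest located minimum at ωB97M-V/def2-TZVP//B3LYP-D3(BJ)/def2-SVP in the gas phase.

How large is each shift in the barrier against the geometry's own level? Take the levels in the same order. Going from B3LYP-D3(BJ)/def2-SVP to ωB97X-D/def2-SVP//B3LYP-D3(BJ)/def2-SVP, in electronic energy in the gas phase, raises the barrier, counted from the reactant at its lowest located minimum, by 1.1 kcal/mol. For the remaining level, going from B3LYP-D3(BJ)/def2-SVP to ωB97M-V/def2-TZVP//B3LYP-D3(BJ)/def2-SVP, in electronic energy in the gas phase, raises the barrier, counted from the reactant at its lowest located minimum, by 2.4 kcal/mol.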